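`c1ccc([N+:5](=[CH2:2])[O-:7])cc1.c1cc(C[C:8]#[CH:6])co1`

Five atoms make up the ring in which the bonds change: C2, N5 and O7 from one molecule, C6 and C8 from the other, in `c1ccc([N+:5](=[CH2:2])[O-:7])cc1.c1cc(C[C:8]#[CH:6])co1>>c1ccc([N:5]2[CH2:2][C:8](Cc3ccoc3)=[CH:6][O:7]2)cc1`. As drawn, from left to right, this step is a 1,3-dipolar cycloaddition of a nitrone to an alkyne.

Take nothing on trust, and take the drawing apart with care. In `[CH2:2]=[N+:5]([O-:7])c1ccccc1`, N5 carries a phenyl ring, a formal positive charge, a double bond to the methylene carbon C2 and a single bond to O7, which carries the formal negative charge. In `[CH:6]#[C:8]Cc1ccoc1`, the triple bond joins C8 to the terminal carbon C6, and C8 carries a methylene link to a furan ring. C2, N5 and O7 form a chain with C2 and O7 at its ends; C8 and C6 are the two ends of the triple bond, so the ring closes by joining end to end.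

Two bonds form, C2-C8 and O7-C6. C2-N5 drops to a single bond. C8-C6 is triple on the left of the arrow and double on the right. In the drawn product the phenyl ring stands on N5 and the methylene link to the furan ring stands on C8.

A drawing gives connections alone, and any figure needs its conventions. Unless the sentence names something else, read every energy as electronic energy at B3LYP-D3(BJ)/def2-SVP in the gas phase and every barrier as measured from the complex of the two partners. The bond orders are of Wiberg's kind, in the IAO basis.

So, to the distances: how far from C8 does C2 stand, and how far from C6 does O7 stand, at the opening of the stretch in which the bonds change? 1% of the way along the stretch of the path in which the bonds change, the electronic energy at B3LYP-D3(BJ)/def2-SVP in the gas phase lies 5.1 kcal/mol above the complex of the two partners; C2-C8 measures 2.65 Å (bond order 0.06), O7-C6 measures 2.50 Å (0.07).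

Where on that stretch does the transition state stand? 37% of the stretch of the path in which the bonds change lies before the transition state.

How far, in bond order, have the two forming bonds come at that saddle point? At the transition state the two forming bonds stand, on average, at 30% of their change in bond order; under 40% counts as early and over 60% as late, so it is early; the per cent of the stretch measures something else, the place on the way. The path has a single stage.

What does the climb to that saddle point cost? The calculation finds a 12.6 kcal/mol barrier above the complex of the two partners, in electronic energy at B3LYP-D3(BJ)/def2-SVP in the gas phase. Beside it stands a 16.0 kcal/mol barrier above the complex of the two partners, in electronic energy at ωB97M-V/def2-TZVP//B3LYP-D3(BJ)/def2-SVP in the gas phase.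

Now return to C2-C8 and O7-C6, the two bonds that the drawing promises: how long are they, and of what order, at the far side of the stretch? 96% of the way along the stretch of the path in which the bonds change, the electronic energy at B3LYP-D3(BJ)/def2-SVP in the gas phase lies 35.0 kcal/mol below the complex of the two partners; C2-C8 measures 1.55 Å (bond order 0.96), O7-C6 measures 1.52 Å (0.94). The path goes on beyond the point at 96% of that stretch: the energy there is still 11.0 kcal/mol above the minimum at the product end of the path. The step as a whole has a -46.0 kcal/mol reaction energy between the minima at the two ends of the path, in electronic energy at B3LYP-D3(BJ)/def2-SVP in the gas phase.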